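The question: which bonds change in the step `C[C:7]#[N+:9][S-:4].C[C:2](c1cccnc1)=[CH2:6]>>C[C:7]1=[N:9][S:4][CH2:6][C@@:2]1(C)c1cccnc1`, and what barrier does the calculation assign to it?

Two new bonds have to be made, C7-C2 and S4-C6, and no bond breaks outright: C7-N9 drops to a double bond and C2-C6 drops to a single bond. The structures show how this comes about. `C[C:7]#[N+:9][S-:4]` is a nitrile sulfide: a chain of three atoms, C7, N9 and S4, with a methyl group on C7, a triple bond between C7 and N9 as drawn, a formal positive charge on N9 and a formal negative charge on S4. `[CH2:6]=[C:2](C)c1cccnc1` is an alkene whose double bond C2-C6 has two different ends: C2 bears a methyl group and a six-membered ring of five carbons and one nitrogen, and C6 is a bare methylene end. The two ends of the chain meet the two ends of the alkene. C7, the carbon end, joins the substituted carbon C2, and S4, the sulfur end, joins the methylene end C6.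

The product `C[C:7]1=[N:9][S:4][CH2:6][C@@:2]1(C)c1cccnc1` carries a five-membered ring with one nitrogen, one sulfur and three carbons. In it C2 has four carbon neighbours: its methyl group, the six-membered ring, C6 and C7. N9 stands between C7 and S4, with a double bond to C7 and a single bond to S4. Both formal charges of the chain are gone as drawn. What remains is the barrier of this step.

Each number in a solvent rests on single points at the gas-phase geometries, in electronic energy at B3LYP-D3(BJ)/def2-SVP, and is set against the gas phase; the barrier is counted from the complex of the two partners; up to 0.5 kcal/mol counts as about the same. The calculation gives this cycloaddition a barrier of 14.9 kcal/mol in the gas phase. The ring of the product closes through C7-C2 and S4-C6. In the conductor-like model acetonitrile raises the barrier by 1.2 kcal/mol and toluene raises it by 0.6 kcal/mol. In SMD acetonitrile raises the barrier by 1.3 kcal/mol and toluene raises it by 1.1 kcal/mol. Which of the two continuum models is used, the conductor-like one or SMD, moves the barrier by no more than 0.5 kcal/mol for either solvent. Charges are IAO charges. The labelled atoms are the chain's carbon C7, nitrogen N9 and sulfur S4 and the alkene's substituted carbon C2 and methylene carbon C6; at them C7-C2 and S4-C6 form, C7-N9 drops to a double bond and C2-C6 drops to a single bond. At the transition state the labelled atoms bear about as much charge, signs aside, as at the reactant end of the path. Of every 100 steps computed alike whose labelled atoms bear about as much charge, signs aside, at the transition state, acetonitrile in the conductor-like model lowers the barrier in 51, leaves it about the same in 33 and raises it in 16: this step is one of the 16 with the higher barrier; in SMD acetonitrile raises this step's barrier.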